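Study note on one step, as drawn: `C1(/C(SC(=S)N1C[CH:7]=[CH2:4])=C/c1cc(cc(c1)Cl)Cl)=O.[N+:3]([O-:2])#[C:9]c1ccc(F)cc1>>[N:3]1[O:2][C@H:7](CN2C(S/C(C2=O)=C\c2cc(Cl)cc(c2)Cl)=S)[CH2:4][C:9]=1c1ccc(F)cc1`.

The forecaster thought the alkene would be essentially unactivated, since a methylene group should insulate it from the heterocycle. The forecaster was shown the drawings, the bonds that change, the method and what was asked, and no number. It reasoned that the nitrogen substituent would exert only a mild inductive pull, and that no strong polar acceleration should come from it. The forecaster judged that the para-fluorophenyl group would change the dipole only slightly. It argued that forming two sigma bonds would give a large driving force. It also argued that the linear dipole would have to bend substantially at carbon and nitrogen, and that this distortion would be the main cost.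

The forecaster pictured the two partners bound to each other, with the nitrile oxide docked against the large ring and its thiocarbonyl and dichlorophenyl groups. It reasoned that part of that contact would have to be given up to reach the alkene, and that this would add to the barrier.

For the geometry, the forecaster reasoned that C4-C9 would be the shorter forming bond, since the nitrile carbon C9 and the terminal methylene C4 should overlap well and meet little hindrance. It expected C7-O2 to stay longer despite oxygen's smaller radius. The forecaster concluded with one figure for the barrier and one length for each forming bond.

As drawn, the step is a cycloaddition of a nitrile oxide to a terminal alkene.

Reading the drawing again: C4 is the terminal alkene carbon, and C7 is its inner partner, joined through a methylene group to the ring nitrogen. In the product, C4-C9 and C7-O2 are new bonds, C4-C7 turns into a single bond, C9-N3 drops from a triple to a double bond, and C4, C9, N3, O2 and C7 make up a new ring.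

Now the calculation.

The origin of both energies and geometries is the neural network potential OrbMol v2. The potential stands in for ωB97M-V/def2-TZVPD. A small network trained on similar steps at the potential's target DFT level corrected both geometries and energies.

Gas-phase electronic energy is meant, measured from the complex of both partners.

The climb comes out as a 19.6 kcal/mol barrier. The barrier is counted from a single arrangement and conformer of the partners, and a lower one may exist.

The blind guess of 16.0 kcal/mol for the barrier ended up 3.6 kcal/mol too low.

The step as a whole carries a -42.3 kcal/mol reaction energy, from one end of the path to the other.

Next, the geometry. The product shows a C4-C9 length of 1.51 Å in the path's last minimum and C7-O2 at 1.44 Å in the path's last minimum.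

Charges and Wiberg bond orders were computed with GFN2-xTB.

Of the bonds drawn in the reactants, the saddle point shows C4-C7 with a bond order of 1.68 in the transition state, C9-N3 with a bond order of 2.06 and N3-O2 with a bond order of 1.37. For the two new bonds, the same picture has C4-C9 with a bond order of 0.28 and C7-O2 with a bond order of 0.20.

On the carbon-carbon side, the optimised structure shows C4-C9 of length 2.14 Å in the transition structure. The forecast of 2.25 Å for C4-C9 ended up 0.11 Å too long.

The carbon-oxygen side shows C7-O2 of length 2.28 Å at the transition state. The guess of 2.40 Å for C7-O2 ended up 0.12 Å too long.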